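How high is the barrier of this step, and which of its several numbers should I quote?

Let us begin with what is drawn: `FC(F)(F)C(F)(F)[CH2:1][CH2:8][O:7][CH:4]=[O:6]>>[OH:6][CH:4]=[O:7].FC(F)(F)C(F)(F)[CH:1]=[CH2:8]`. C1 carries the pentafluoroethyl group and H1, and it is joined to the methylene carbon C8. C8 is bound to O7, which belongs to the formate group. The formate carbon C4 holds the carbonyl oxygen O6. Reading across the arrow, H1-C1 breaks, C8-O7 breaks and H1-O6 forms. C1-C8 rises to a double bond, O7-C4 rises to a double bond, and C4-O6 drops to a single bond. At the transition state, the reacting atoms H1, C1, C8, O7, C4 and O6 form a ring of six atoms.

As drawn, from left to right, this step is an ester pyrolysis (syn elimination of an acid from a carboxylic or carbonic ester).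

The forecaster reasoned that C8-O7 would have to be largely broken at the saddle point. It reasoned that the forming bonds would repay that cost only in part. The forecaster judged that the pentafluoroethyl group should make H1 more acidic and ease the hydrogen transfer. It expected the same group to destabilise positive charge developing at C8. The forecaster thought the net effect on the barrier would be small. It expected a barrier a little below that of a simple unsubstituted primary ester.

For the energy of the whole step, the forecaster reasoned that a carbon-oxygen bond and a carbon-hydrogen bond would be exchanged for an oxygen-hydrogen bond and a carbon-carbon pi bond. It expected the fluorinated group on the new double bond to be slightly destabilising. The forecaster concluded that the step should be endothermic in electronic energy.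

Now we need a convention: barriers are counted from the reactant at its lowest located minimum; unless something else is named they are given in electronic energy, in the gas phase, at ωB97M-V/def2-TZVP//B3LYP-D3(BJ)/def2-SVP. For the bare saddle point, the calculation arrives at a barrier of 49.6 kcal/mol in electronic energy above the reactant at its lowest located minimum at ωB97M-V/def2-TZVP//B3LYP-D3(BJ)/def2-SVP in the gas phase. As for the height of that climb, the blind forecast of 45.0 kcal/mol for the barrier in electronic energy above the reactant at its lowest located minimum at ωB97M-V/def2-TZVP//B3LYP-D3(BJ)/def2-SVP in the gas phase came out 4.6 kcal/mol too low.

Your second question concerns the same saddle point, described by other kinds of energy. Adding the zero-point term yields a barrier of 44.8 kcal/mol in electronic energy with zero-point energy above the reactant at its lowest located minimum at ωB97M-V/def2-TZVP//B3LYP-D3(BJ)/def2-SVP in the gas phase. Enthalpy comes to a barrier of 44.8 kcal/mol in enthalpy above the reactant at its lowest located minimum at ωB97M-V/def2-TZVP//B3LYP-D3(BJ)/def2-SVP in the gas phase.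

The free energy of activation is the difference in Gibbs free energy between the transition state and the reactant, and transition state theory links it to the rate constant.

The harmonic treatment provides a barrier of 45.2 kcal/mol in free energy (harmonic, 1 atm) above the reactant at its lowest located minimum at ωB97M-V/def2-TZVP//B3LYP-D3(BJ)/def2-SVP in the gas phase. Moving to the molar standard state provides a barrier of 45.2 kcal/mol in free energy (harmonic, 1 M) above the reactant at its lowest located minimum at ωB97M-V/def2-TZVP//B3LYP-D3(BJ)/def2-SVP in the gas phase. Treating the low modes after Grimme yields a barrier of 45.1 kcal/mol in free energy (low modes after Grimme, 1 atm) above the reactant at its lowest located minimum at ωB97M-V/def2-TZVP//B3LYP-D3(BJ)/def2-SVP in the gas phase. The same treatment at the molar standard state yields a barrier of 45.1 kcal/mol in free energy (low modes after Grimme, 1 M) above the reactant at its lowest located minimum at ωB97M-V/def2-TZVP//B3LYP-D3(BJ)/def2-SVP in the gas phase.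

Finally, consider where the step leads. The path ends with a reaction energy in electronic energy between the minima at the two ends of the path at B3LYP-D3(BJ)/def2-SVP in the gas phase that comes to 14.6 kcal/mol. The same path also has a reaction energy in electronic energy between the minima at the two ends of the path at ωB97M-V/def2-TZVP//B3LYP-D3(BJ)/def2-SVP in the gas phase that comes to 14.3 kcal/mol. The products stand at a reaction energy in electronic energy between the separate, relaxed molecules of the two sides at ωB97M-V/def2-TZVP//B3LYP-D3(BJ)/def2-SVP in the gas phase that comes to 19.1 kcal/mol. The blind forecast of 11.0 kcal/mol for the reaction energy in electronic energy between the separate, relaxed molecules of the two sides at ωB97M-V/def2-TZVP//B3LYP-D3(BJ)/def2-SVP in the gas phase came out 8.1 kcal/mol too low.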